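Look first at the atoms that react, and at what is attached to them. In `O=[C:5]=[C:2](Cl)Cl` you see two chlorine atoms on C2 and an oxygen on C5. In `CC[C:7]#[C:8]C(=O)N(C)C` an ethyl group stands on C7 and a dimethylamide group on C8. Now take the whole step as drawn: `O=[C:5]=[C:2](Cl)Cl.CC[C:7]#[C:8]C(=O)N(C)C>>CC[C:7]1=[C:8](C(=O)N(C)C)[C:5](=O)[C:2]1(Cl)Cl`. As drawn, from left to right, this step is a [2+2] cycloaddition of a ketene with an alkyne to a cyclobutenone. What must change? C2-C7 forms, C5-C8 forms, C2-C5 drops to a single bond, and C7-C8 drops to a double bond. The product holds a four-membered ring.

So much you can read off the drawing. A height you cannot. How high is the barrier, and which number do you quote when someone asks? How far does that number move with the kind of energy, with the level of theory, with the medium?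

We need a convention before any energy: the setting, unless another is named: electronic energy, ωB97M-V/def2-TZVP//B3LYP-D3(BJ)/def2-SVP, the gas phase, with a barrier measured from the separated molecules. On that footing the calculation finds a barrier that comes to 12.8 kcal/mol in electronic energy above the separated molecules at ωB97M-V/def2-TZVP//B3LYP-D3(BJ)/def2-SVP in the gas phase.

Now walk through the kinds of energy, one at a time, for this same saddle point. Zero-point energy comes in with a barrier that comes to 13.0 kcal/mol in electronic energy with zero-point energy above the separated molecules at ωB97M-V/def2-TZVP//B3LYP-D3(BJ)/def2-SVP in the gas phase. Next stands enthalpy, with a barrier that comes to 12.8 kcal/mol in enthalpy above the separated molecules at ωB97M-V/def2-TZVP//B3LYP-D3(BJ)/def2-SVP in the gas phase. And what is a free energy of activation? It is the reversible work that takes the reactants to the transition state, each in its standard state, at a given temperature. Here you meet a barrier that comes to 25.8 kcal/mol in free energy (harmonic, 1 atm) above the separated molecules at ωB97M-V/def2-TZVP//B3LYP-D3(BJ)/def2-SVP in the gas phase. Treat the low modes after Grimme and you meet a barrier that comes to 26.8 kcal/mol in free energy (low modes after Grimme, 1 atm) above the separated molecules at ωB97M-V/def2-TZVP//B3LYP-D3(BJ)/def2-SVP in the gas phase. Change the standard state, and the two treatments give a barrier that comes to 23.9 kcal/mol in free energy (harmonic, 1 M) above the separated molecules at ωB97M-V/def2-TZVP//B3LYP-D3(BJ)/def2-SVP in the gas phase and a barrier that comes to 24.9 kcal/mol in free energy (low modes after Grimme, 1 M) above the separated molecules at ωB97M-V/def2-TZVP//B3LYP-D3(BJ)/def2-SVP in the gas phase.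

What happens if you keep the geometries and swap the method? Level after level on the same structures (the saddle point and the minima on both sides, from B3LYP-D3(BJ)/def2-SVP), the barrier in electronic energy above the separated molecules in the gas phase reads 6.7 kcal/mol at B3LYP-D3(BJ)/def2-SVP, 15.2 kcal/mol at B3LYP/6-31G(d), 10.9 kcal/mol at M06-2X/6-311+G(d,p), 13.2 kcal/mol at M06-2X/def2-TZVP and 12.8 kcal/mol at ωB97M-V/def2-TZVP. Set each against the geometry's own level. First, from B3LYP-D3(BJ)/def2-SVP to B3LYP/6-31G(d)//B3LYP-D3(BJ)/def2-SVP the barrier, counted from the separated molecules, rises by 8.5 kcal/mol; both barriers are in electronic energy in the gas phase. Then, from B3LYP-D3(BJ)/def2-SVP to M06-2X/6-311+G(d,p)//B3LYP-D3(BJ)/def2-SVP the barrier, counted from the separated molecules, rises by 4.2 kcal/mol; both barriers are in electronic energy in the gas phase. Finally, from B3LYP-D3(BJ)/def2-SVP to M06-2X/def2-TZVP//B3LYP-D3(BJ)/def2-SVP the barrier, counted from the separated molecules, rises by 6.5 kcal/mol; both barriers are in electronic energy in the gas phase.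

Last comes the medium. What happens when a continuum surrounds the molecules? Going from the gas phase to a conductor-like polarizable continuum model of acetonitrile at B3LYP-D3(BJ)/def2-SVP, in electronic energy, lowers the barrier, counted from the separated molecules, by 1.8 kcal/mol. With the second model of that solvent, going from the gas phase to the SMD (solvation model based on density) continuum model of acetonitrile at B3LYP-D3(BJ)/def2-SVP, in electronic energy, lowers the barrier, counted from the separated molecules, by 2.2 kcal/mol. Now take the other solvent. Going from the gas phase to a conductor-like polarizable continuum model of toluene at B3LYP-D3(BJ)/def2-SVP, in electronic energy, moves the barrier, counted from the separated molecules, by 0.9 kcal/mol: the two values count as about the same. Its second model gives the last case: going from the gas phase to the SMD (solvation model based on density) continuum model of toluene at B3LYP-D3(BJ)/def2-SVP, in electronic energy, moves the barrier, counted from the separated molecules, by 0.5 kcal/mol: the two values count as about the same.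

And where does the step lead? The path has a reaction energy that comes to -52.2 kcal/mol in electronic energy between the minima at the two ends of the path at B3LYP-D3(BJ)/def2-SVP in the gas phase. The calculation also gives a reaction energy that comes to -51.7 kcal/mol in electronic energy between the minima at the two ends of the path at ωB97M-V/def2-TZVP//B3LYP-D3(BJ)/def2-SVP in the gas phase.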